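`C[C:2](N)([OH:7])/[CH:3]=[CH:6]\N`

The bonds to make and break run between C2, C3, C6 and O7 in `C[C:2](N)([OH:7])/[CH:3]=[CH:6]\N>>C[C:2]1(N)[CH:6](N)[CH:3]1[OH:7]`. What changes in this step is this: a carbon-carbon bond forms, a carbon-oxygen bond forms, a carbon-oxygen bond breaks and a carbon-carbon double bond becomes a single bond; the class of this step holds steps that start from one molecule, taken from a public data set and computed anew, that share one pattern of such changes with it. The sorting looks at the changing bonds and at which of them share an atom, at nothing beyond in the molecule; the members hold up to 10 non-hydrogen atoms. The reactant is one open-chain molecule with a carbon-carbon double bond, C3 to C6, and no charge. C2 carries a methyl group, an amino group, the hydroxyl oxygen O7 and C3, four neighbours with no hydrogen on the carbon itself. C3 bears one hydrogen. C6 bears one hydrogen and a second amino group. The double bond is drawn cis, with C2 and the amino group on C6 on the same side of it. C2-O7 breaks and C3-O7 forms, which takes the hydroxyl group from C2 to C3. C2-C6 forms, joining C2 to the other end of the double bond, and C3-C6 drops to a single bond. At the saddle point C2, C3, C6 and O7 form a ring of four atoms. The product is an isomer of the reactant, a cyclopropane whose three-membered ring holds C2, C3 and C6. C2 now bears the methyl and amino groups, C3 the hydroxyl group and a hydrogen, C6 the amino group and a hydrogen. Both barriers are electronic energies in the gas phase, counted from the minimum at the reactant end of the path, on geometries from B3LYP-D3(BJ)/def2-SVP. This step's barrier reads 63.3 kcal/mol at B3LYP/def2-SVP and 63.7 kcal/mol at B3LYP-D3(BJ)/def2-SVP, a move by +0.4 kcal/mol. Among the 125 steps of its class computed alike the median move is -0.6 kcal/mol; between -1.5 kcal/mol and +0.1 kcal/mol lie eight of ten: this step lies over the upper end of that span. Here the allowance outweighs the class's median move, -0.6 kcal/mol; the barrier at B3LYP-D3(BJ)/def2-SVP of a next step computed alike is estimated by its barrier at B3LYP/def2-SVP with the class's median added, give or take 0.9 kcal/mol: of the steps counted, eight of ten or more bear that out. With nothing added this step's barriers at B3LYP/def2-SVP and at B3LYP-D3(BJ)/def2-SVP lie 0.4 kcal/mol apart; once the median is added the distance is 1.0 kcal/mol (the sum: 62.7 kcal/mol): outside the allowance; here the barrier at B3LYP/def2-SVP taken as it is lies nearer than the sum. This step is itself among the 125 steps counted.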